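`CC(C)C[C:3](/[CH:4]=[N:1]/C)=[CH:2]/[O:5][C:8](C)=O>>CC(C)C/[C:3](=[CH:4]/[N:1](C)[C:8](C)=O)[CH:2]=[O:5]`

`C/[N:1]=[CH:4]/[C:3]([N+](=O)[O-])=[CH:2]\[O:5][C:8](C)=O>>C[N:1](/[CH:4]=[C:3](/[N+](=O)[O-])[CH:2]=[O:5])[C:8](C)=O`

As drawn, from left to right, either reaction is a 1,5-shift of an acyl group from oxygen to nitrogen.

One change separates the two: C3 carries an isobutyl group in the isobutyl member and a nitro group in the nitro member, and everything else is drawn alike. Each reactant is built on an open chain of five atoms: N1, C4, C3, C2, O5. N1 is an imine nitrogen with a methyl group on it, double-bonded to C4. C4 is attached to C3, C3 is double-bonded to C2, and C2 carries O5, the ester oxygen of an enol acetate whose acetyl carbon is C8. In both members the acetyl group crosses from one end of the chain to the other: N1-C8 forms and O5-C8 breaks. The chain's double bonds shift over too: N1-C4 drops to a single bond, C4-C3 rises to a double bond, C3-C2 drops to a single bond, and C2-O5 rises to a double bond. The varied group sits on C3, the middle atom of the chain, two bonds from N1 and two from O5. Each product is an enamide: N1 carries methyl and acetyl, C4 is double-bonded to C3, and C2 is an aldehyde carbon.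

One set of geometries, from B3LYP-D3(BJ)/def2-SVP, serves both levels; either member's barrier starts from the reactant at its lowest located minimum; no lower barrier is named where the two lie within 1.0 kcal/mol; the barriers are given in electronic energy, in the gas phase. The isobutyl member comes to a barrier of 13.4 kcal/mol at B3LYP-D3(BJ)/def2-SVP, the nitro member to one of 5.0 kcal/mol: the nitro member has the lower barrier, by 8.4 kcal/mol. The isobutyl member's barrier stands at 15.8 kcal/mol and the nitro member's at 7.9 kcal/mol at ωB97M-V/def2-TZVP; between the two lies a gap of 7.9 kcal/mol, the nitro member being the lower. The change from B3LYP-D3(BJ)/def2-SVP to ωB97M-V/def2-TZVP moves the isobutyl member's barrier by +2.4 kcal/mol and the nitro member's by +2.9 kcal/mol; the nitro member's barrier less the isobutyl member's makes a gap of -8.4 kcal/mol before the change and of -7.9 kcal/mol after, a move of 0.5 kcal/mol. Among 171 counted pairs that 150 reactions of the class form, a barrier's move has a median size of 2.8 kcal/mol, a gap's move one of 0.5 kcal/mol, and eight of ten gaps move by no more than 1.2 kcal/mol; of the 104 pairs whose gap is called at B3LYP-D3(BJ)/def2-SVP, the order at ωB97M-V/def2-TZVP is the same in 94, the reverse in none and too close to call in 10; this pair is among those counted. When a further pair of the class is taken up, what the gap is at B3LYP-D3(BJ)/def2-SVP serves as the estimate at ωB97M-V/def2-TZVP, and eight of ten stay within 1.2 kcal/mol of that; a single barrier is another matter: its median move, 2.8 kcal/mol, is at least twice the gap's, 0.5 kcal/mol; these numbers leave aside how near either level comes to the truth. For this pair the gap's move is 0.5 kcal/mol: within the 1.2 kcal/mol that covers eight cases of ten; and the order stands: the lower barrier is the nitro member's at B3LYP-D3(BJ)/def2-SVP and at ωB97M-V/def2-TZVP.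

How often such an estimate holds was counted on some computed cases of the class; for further cases it may hold less often.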